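How do I read the barrier of this step, and what margin do I keep on a further step of its class?

Begin with what sits at the reacting atoms in `[CH:7]#[N+:3][O-:6].C1C[C:1](=[O:2])C1>>C1C[C:1]2(C1)[O:6][N:3]=[CH:7][O:2]2`. As drawn, from left to right, this step is a 1,3-dipolar cycloaddition of a nitrile oxide to a carbonyl group.

In `[CH:7]#[N+:3][O-:6]`, C7 bears one hydrogen and a triple bond to N3. N3 carries the positive formal charge, and O6, bonded to N3, carries the negative one. In `[O:2]=[C:1]1CCC1`, which is cyclobutanone, C1 is the carbonyl carbon, double-bonded to O2 and flanked by the two methylene groups of a four-membered ring. Two bonds form: C7-O2 and O6-C1. C7-N3 drops to a double bond, and O2-C1 drops to a single bond. The product, `[CH:7]1=[N:3][O:6][C:1]2(CCC2)[O:2]1`, holds a new five-membered ring of C1, O2, C7, N3 and O6, with no formal charges, and C1 is now its spiro atom, shared with the four-membered ring.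

In this class two molecules meet at the saddle point; its barriers here are measured from the separated molecules, at B3LYP-D3(BJ)/def2-SVP, gas phase, on that level's own geometries and harmonic frequencies. Zero-point energy is what a molecule's vibrations keep at absolute zero; a barrier takes in its change from starting point to saddle point. This step's barrier: 14.4 kcal/mol in electronic energy, 16.2 kcal/mol with zero-point energy; the correction is +1.8 kcal/mol. 69 steps of the class are counted: their median correction is +1.0 kcal/mol, and four of five run from +0.7 kcal/mol to +1.7 kcal/mol; this step's correction lies over that range. The rule to carry over: electronic barrier plus 1.0 kcal/mol gives the barrier with zero-point energy, within 0.7 kcal/mol for at least four in five counted steps. 14.4 kcal/mol plus 1.0 kcal/mol makes 15.4 kcal/mol; computed: 16.2 kcal/mol; the gap, 0.8 kcal/mol, lies outside the margin.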